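How far along its path does the saddle point of this step lie, how does that go with the reaction energy, and does this step go with its class?

The groups on and next to the reacting atoms can be read straight off the reaction as drawn: `C=CC[N+:1](=[CH2:5])[O-:8].CNC(=O)[CH:3]=[CH2:4]>>C=CC[N:1]1[CH2:5][CH2:4][C@H:3](C(=O)NC)[O:8]1`. As drawn, from left to right, this step is a 1,3-dipolar cycloaddition of a nitrone to an alkene.

The nitrone `C=CC[N+:1](=[CH2:5])[O-:8]` is one partner. Its nitrogen N1 carries a formal positive charge and three attachments: an allyl group through a single bond, the methylene carbon C5 through a double bond, and the oxygen O8 through a single bond. O8 carries the formal negative charge and is bonded to N1 alone. C5 bears two hydrogens and no other group. The alkene `[CH2:4]=[CH:3]C(=O)NC` is the other partner. Its double bond joins C3 and C4. C4 is a bare methylene end with two hydrogens. C3 bears one hydrogen and an amide group, attached through the carbonyl carbon, and the amide nitrogen carries one hydrogen and a methyl group. The allyl group on N1 and the amide group on C3 both pass into the product as drawn, and the double bond of the allyl group stays where it is.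

C5-C4 is a new bond that joins the two methylene carbons. O8-C3 is a new bond that joins the nitrone oxygen to the carbon bearing the amide group. These are the two bonds that form. C5-N1 drops to a single bond, and C4-C3 drops to a single bond. N1-O8 is drawn single on both sides. No bond breaks as drawn, and every atom of both partners stays in the product.

The product `C=CC[N:1]1[CH2:5][CH2:4][C@H:3](C(=O)NC)[O:8]1` is one neutral molecule with a saturated ring of five atoms, running N1, C5, C4, C3, O8 and back to N1. The formal charges of the nitrone are gone from it. C3 is drawn with a defined configuration. At the saddle point the reacting atoms N1, C5, C4, C3 and O8 form a ring of five atoms, and the transition state is endo, with the amide carbonyl group s-cis to the reacting C4-C3 double bond.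

At B3LYP-D3(BJ)/def2-SVP in the gas phase: electronic energies, counted from the complex of the two partners; a bond's progress is the share made of its change in Wiberg bond order between the path's two ends. 11.2 kcal/mol up to the saddle point, -23.4 kcal/mol from end to end of the path. The saddle point in numbers: C5-C4 2.06 Å (bond order 0.47) and O8-C3 2.23 Å (bond order 0.29). There the two forming bonds have come 38% of their way on the mean; in its class, 415 steps computed alike, the median is 39% and eight of ten lie between 30% and 42%: this step lies inside that span. Of these steps the half with a reaction energy of -20.9 kcal/mol or under has its saddle points at a median of 37%, the other half at 41%: in this class the bonds have come less far at the saddle points of the more downhill steps; this step is of the more downhill half. Over 87 classes computed alike the classes' saddle points lie at a median of 27% in the most downhill third of the classes, by their median reaction energies (-107.9 kcal/mol to -31.5 kcal/mol), of 39% in the middle third and of 51% in the third at the uphill end (-9.5 kcal/mol to +39.7 kcal/mol); this step's class, at -20.9 kcal/mol, stands in the middle third; for related steps textbooks know this direction, the more downhill the earlier the saddle point, as the Hammond postulate.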